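`C[C:3]#[C:2]C.Fc1c(F)c(F)c([S:5][OH:1])c(F)c1F`

One group differs between the two reactions: the aryl ring on sulfur S5 is pentafluorophenyl in one member and 3-chlorophenyl in the other. The pentafluorophenyl member is drawn as `C[C:3]#[C:2]C.Fc1c(F)c(F)c([S:5][OH:1])c(F)c1F>>C/[CH:3]=[C:2](\C)[S@:5](c1c(F)c(F)c(F)c(F)c1F)=[O:1]`, and the 3-chlorophenyl member as `C[C:3]#[C:2]C.Clc1cccc([S:5][OH:1])c1>>C/[CH:3]=[C:2](\C)[S@@:5](c1cccc(Cl)c1)=[O:1]`. In each, C2-S5 forms, C3-H1 forms and O1-H1 breaks. The varied ring is bonded directly to S5, a reacting atom that takes on the new bond to C2. S5 also carries O1, so O1-H1 lies one atom beyond S5, and the hydrogen H1 then ends up on C3, at the other carbon of the triple bond.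

What has to be known? How high is each barrier, what does each transition state look like, and where does each step end?

Heights mean little until the convention behind them is plain: what follows is electronic energy at ωB97M-V/def2-TZVP on geometries from B3LYP-D3(BJ)/def2-SVP in the gas phase, with each barrier counted from the separated molecules, wherever nothing else is named. In the calculation, from the pentafluorophenyl member to the 3-chlorophenyl member the barrier in electronic energy above the separated molecules at ωB97M-V/def2-TZVP//B3LYP-D3(BJ)/def2-SVP in the gas phase goes down by 3.2 kcal/mol, from 19.2 kcal/mol to 16.0 kcal/mol.

That is a statement about two energies, and the structures at the saddle points still have to be examined. By bond order is meant the Wiberg bond order in the IAO basis, by charge the IAO charge, at B3LYP-D3(BJ)/def2-SVP. The ring sits on S5, so S5 is the place to look at before any other. What charge does this atom carry in each member? For this sulfur, the charge on S5 at the transition state of the pentafluorophenyl member, 0.65 e, is more positive than that at the transition state of the 3-chlorophenyl member, 0.62 e.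

Next comes the hydrogen, which O1 has to give up and C3 has to take. How do O1-H1 and C3-H1 stand against each other in each member? The optimised structures answer this: at the transition state of the pentafluorophenyl member, O1-H1 and C3-H1 are about equally far along, and O1-H1 and C3-H1 are about equally far along at the transition state of the 3-chlorophenyl member.

Where on the path does each saddle point lie? Here the transition state is central in both members.

The remaining atoms and the evenness of the bond changes still need checking. The two members are about the same in the mean share of their change in bond order that the three forming and breaking bonds have made, the charge on C3, the charge on C2, the charge on O1, the charge on H1 and the synchronicity, all at the transition state.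

Where does each step end? The product of the pentafluorophenyl member is `C/[CH:3]=[C:2](\C)[S@@:5](=[O:1])c1c(F)c(F)c(F)c(F)c1F`, and that of the 3-chlorophenyl member is `C/[CH:3]=[C:2](\C)[S@:5](=[O:1])c1cccc(Cl)c1`; in both, S5 holds C2, O1 and its ring. The reaction energy in electronic energy between the separate, relaxed molecules of the two sides at ωB97M-V/def2-TZVP//B3LYP-D3(BJ)/def2-SVP in the gas phase for the pentafluorophenyl member, -23.7 kcal/mol, is higher than that for the 3-chlorophenyl member, -27.1 kcal/mol.

One check remains, on the barriers from the calculation that supplied the geometries. The barrier in electronic energy above the separated molecules at B3LYP-D3(BJ)/def2-SVP in the gas phase for the 3-chlorophenyl member, 10.0 kcal/mol, is lower than that for the pentafluorophenyl member, 12.9 kcal/mol.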